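Drawing in front of me, `C/[N:4]=[C:6](\C(F)(F)F)[O:1][c:2]1ccc(F)cc1>>C[N:4]([C:6](C(F)(F)F)=[O:1])[c:2]1ccc(F)cc1`, and the groups on the reacting atoms to begin with. N4 carries a methyl group and is double-bonded to C6. Besides N4, C6 holds a trifluoromethyl group and O1. O1 links C6 to C2, and C2 is a carbon of a benzene ring with a fluorine at the ring position para to it. Note to self: C2 has no hydrogen, only its two ring neighbours and O1. The starting material is a single neutral open-chain molecule with that ring on oxygen: one reactant, no partner, and no formal charge anywhere in the drawing.

What happens: the fluorinated aryl ring moves from oxygen to nitrogen within the one molecule. O1, C6 and N4 form the chain between the two ends of the shift, and C2 leaves one end of that chain and lands on the other. C2-O1 breaks and C2-N4 forms in the same step. O1-C6 rises to a double bond, and C6-N4 drops to a single bond. The product is an amide: N4 now bears the aryl ring, and C6 is a carbonyl carbon.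

This reaction's class has a card (a summary in numbers, counted over reactions of one class), which rests on 54 reactions of our own computing; each is, as drawn, a Chapman rearrangement; without exception they start from an imidate with an aromatic ring on its oxygen and a carbon group on its nitrogen. The setting: electronic energy, ωB97M-V/def2-TZVP//B3LYP-D3(BJ)/def2-SVP, the gas phase; a barrier is measured from the minimum at the reactant end of the path. With 44.4 kcal/mol as their median, eight of ten of the card's barriers fall between 39.5 kcal/mol and 46.8 kcal/mol. As an estimate for a member left out, the median of the others has a mean absolute error of 2.8 kcal/mol; for 39% of the members it lies within two kcal/mol. Made without this reaction, the estimate is 44.3 kcal/mol. Computed, this reaction's barrier comes to 46.6 kcal/mol. This barrier lies inside the span in which eight of ten of the card's barriers lie. The estimate missed by 2.3 kcal/mol, too low; that is about as large as the card's mean error of 2.8 kcal/mol. At the saddle point, eight of ten of the card's reactions show C2-N4 at 1.80 Å to 1.93 Å; estimate 1.89 Å, calculation 1.93 Å; eight of ten of the card's reactions show C2-O1 at 1.68 Å to 1.82 Å; estimate 1.77 Å, calculation 1.81 Å.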